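`COC(=O)c1ccc([C:6](/[CH:2]=[CH:3]\[CH:4]=[CH2:9])=[CH2:5])cc1>>COC(=O)c1ccc([C:6]2=[CH:2][CH:3]=[CH:4][CH2:9][CH2:5]2)cc1`

`OC[C:6](/[CH:2]=[CH:3]\[CH:4]=[CH2:9])=[CH2:5]>>OC[C:6]1=[CH:2][CH:3]=[CH:4][CH2:9][CH2:5]1`

Read from left to right, both reactions drawn here are of one class: each is a 6 pi electrocyclic ring closure.

What stays the same in the 4-(methoxycarbonyl)phenyl member (top reaction) and the hydroxymethyl member (bottom reaction): an open carbon chain with three conjugated double bonds, labelled identically in both. Walking along it: methylene end C5, double-bonded to C6; C6 singly bonded to C2; C2 double-bonded to C3, with that central double bond drawn Z; C3 singly bonded to C4; C4 double-bonded to the other methylene end, C9.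

Note to self on the bonds, which are alike in both reactions. The two methylene ends join: C9-C5 forms, and it is the one new bond. None breaks. In the same step, C9-C4 drops to a single bond, C3-C2 drops to a single bond, and C6-C5 drops to a single bond, while C2-C6 rises to a double bond and C4-C3 rises to a double bond.

The one thing changed is the group on C6. In the 4-(methoxycarbonyl)phenyl member, C6 carries a benzene ring with a methyl ester at the position opposite the attachment point. In the hydroxymethyl member, C6 carries a methylene carbon bearing a hydroxyl group. So the group sits on an atom of the reacting chain, directly next to C5, one end of the new bond, and C6 itself is not part of that bond.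

Each product is a cyclohexadiene: a ring of six carbons with two conjugated double bonds and two neighbouring ring methylene groups, with the varied group still attached to its ring carbon.

The barriers are given in electronic energy, in the gas phase; at 1.0 kcal/mol or less a gap counts as too close to call; each structure is the one optimised at B3LYP-D3(BJ)/def2-SVP, whatever the level of its energy; the zero of both barriers is the reactant at its lowest located minimum. At M06-2X/def2-TZVP the barrier is 26.8 kcal/mol for the 4-(methoxycarbonyl)phenyl member and 28.0 kcal/mol for the hydroxymethyl member: the 4-(methoxycarbonyl)phenyl member has the lower barrier, by 1.2 kcal/mol. The 4-(methoxycarbonyl)phenyl member's barrier stands at 27.1 kcal/mol and the hydroxymethyl member's at 27.8 kcal/mol at ωB97M-V/def2-TZVP: 0.7 kcal/mol apart, and so too close to call. The 4-(methoxycarbonyl)phenyl member's barrier moves by +0.3 kcal/mol from M06-2X/def2-TZVP to ωB97M-V/def2-TZVP, the hydroxymethyl member's by -0.2 kcal/mol; the gap, the hydroxymethyl member's barrier less the 4-(methoxycarbonyl)phenyl member's, goes from +1.2 kcal/mol to +0.7 kcal/mol: a move of 0.5 kcal/mol. Across 114 counted pairs of 94 reactions in this class, the same change of level moves a barrier by 0.2 kcal/mol in the median and a pair's gap by 0.2 kcal/mol, sizes without sign; eight of ten gaps move by 0.4 kcal/mol or less; counted over the 66 pairs whose gap is called at M06-2X/def2-TZVP: the same order at ωB97M-V/def2-TZVP in 50, the other order in none, too close to call in 16; this pair is one of those counted. With a further pair of the class in view, the gap at ωB97M-V/def2-TZVP is usually found within 0.4 kcal/mol of the gap at M06-2X/def2-TZVP; a barrier's own median move, 0.2 kcal/mol, does not exceed a gap's 0.2 kcal/mol; the 0.4 kcal/mol comes from the spread of the gaps' moves and says nothing of the error of either level. With 0.5 kcal/mol, the move of this pair's gap lies beyond the allowance of 0.4 kcal/mol; the pair's order, called at M06-2X/def2-TZVP, comes too close to call at ωB97M-V/def2-TZVP.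

How often such an estimate holds was counted on some computed cases of the class; for further cases it may hold less often.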